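Note to self: start with what hangs on the reacting atoms, as drawn: `Fc1cccc([C:1]([CH:4]=[C:2]=[O:10])=[O:8])c1.C[C:3]#[C:6]C>>C[c:3]1[o:8][c:1](-c2cccc(F)c2)[cH:4][c:2](=[O:10])[c:6]1C`. The step drawn here, read from left to right, is a [4+2] cycloaddition of an alpha-oxoketene with an alkyne to a 4H-pyran-4-one.

In `[O:10]=[C:2]=[CH:4][C:1](=[O:8])c1cccc(F)c1`, C1 is a ketone carbon: it carries O8 through a double bond, a phenyl ring with a fluorine meta to the point of attachment, and C4. C4 bears one hydrogen and is doubly bonded to C2. C2 is the central ketene carbon, carries no hydrogen, and has O10 on its other side. That gives a chain of four atoms, O8, C1, C4 and C2, with an oxygen at one end and the ketene carbon at the other. The fluorine stands on the phenyl ring, away from the reacting atoms. The partner `C[C:3]#[C:6]C` is small: C3 and C6 are joined by a triple bond, and each bears a methyl group and nothing else.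

Two bonds form: O8-C3 and C2-C6. They join the two ends of the chain to the two ends of the alkyne. Within the chain, O8-C1 drops to a single bond, C4-C2 drops to a single bond, and C1-C4 rises to a double bond. C3-C6, a triple bond in the alkyne, ends up as a double bond. Neither C1 nor C4 gains a bond to the alkyne. No atom is lost. New in `C[c:3]1[o:8][c:1](-c2cccc(F)c2)[cH:4][c:2](=[O:10])[c:6]1C` is a six-membered ring of O8, C1, C4, C2, C6 and C3, with the carbonyl group at C2 carrying O10, a methyl group on each of C3 and C6, and the fluorophenyl ring on C1, next to the ring oxygen.

Counted from the separated molecules: electronic energies, gas phase, geometries from B3LYP-D3(BJ)/def2-SVP throughout. This step's barrier reads 13.1 kcal/mol at B3LYP-D3(BJ)/def2-SVP and 20.7 kcal/mol at ωB97M-V/def2-TZVP, a move by +7.6 kcal/mol. Its class, 47 steps computed alike, has a median of +7.3 kcal/mol for that change, with eight of ten from +6.1 kcal/mol to +8.3 kcal/mol: this step lies inside that span. A next step of this class computed alike: its barrier at B3LYP-D3(BJ)/def2-SVP plus the class's median, give or take 1.2 kcal/mol, is what to expect at ωB97M-V/def2-TZVP: it held in eight of ten or more of these steps. Held against this step: the sum, 20.4 kcal/mol, lies 0.3 kcal/mol from the barrier at ωB97M-V/def2-TZVP, 20.7 kcal/mol: inside the allowance.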